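`Fc1cccc(C[N+:6]([B-:1](F)(F)[CH2:2][CH:7]=[CH2:5])=[CH2:8])c1`

Six atoms, B1, C2, C7, C5, C8 and N6, make up the ring in which the bonds change in `Fc1cccc(C[N+:6]([B-:1](F)(F)[CH2:2][CH:7]=[CH2:5])=[CH2:8])c1>>Fc1cccc(C[N:6]([B:1](F)F)[CH2:8][CH2:5][CH:7]=[CH2:2])c1`. The step drawn here, read from left to right, is a transfer of the allyl group from boron to the imine carbon within the adduct of an allylborane with an imine, over a ring of six, giving an aminoborane.

What do the two sides of the arrow demand? On the left, B1 carries two fluorines and the carbon C2, and it is joined to N6. B1 bears the negative formal charge and N6 the positive one. N6 also holds the methylene end C8 by a double bond, along with a benzyl group that has a fluorine on its ring. C7 links C2 to the terminal carbon C5, and C7 and C5 share a double bond. On the right, both formal charges are gone. C5-C8 forms and C2-B1 breaks. C5-C7 drops to a single bond, N6-C8 drops to a single bond, and C7-C2 rises to a double bond.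

What shape does the ring take at the saddle point? It is a chair.

How high does that saddle point lie, and from which zero is it counted? Unless something else is named, barriers are counted from the reactant at its lowest located minimum and given in electronic energy, in the gas phase, at ωB97M-V/def2-TZVP//B3LYP-D3(BJ)/def2-SVP. On that footing the climb comes to a barrier of 9.2 kcal/mol at ωB97M-V/def2-TZVP//B3LYP-D3(BJ)/def2-SVP in the gas phase, in electronic energy, above the reactant at its lowest located minimum.

What happens once the vibrations enter the count? Zero-point energy is the energy that a molecule keeps in its vibrations even in its lowest state. The same saddle point then stands at a barrier of 9.6 kcal/mol at ωB97M-V/def2-TZVP//B3LYP-D3(BJ)/def2-SVP in the gas phase, in electronic energy with zero-point energy, above the reactant at its lowest located minimum.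

Does the next kind of energy tell a different story? The calculation has a barrier of 8.8 kcal/mol at ωB97M-V/def2-TZVP//B3LYP-D3(BJ)/def2-SVP in the gas phase, in enthalpy, above the reactant at its lowest located minimum.

And free energy? The harmonic treatment gives a barrier of 11.1 kcal/mol at ωB97M-V/def2-TZVP//B3LYP-D3(BJ)/def2-SVP in the gas phase, in free energy (harmonic, 1 atm), above the reactant at its lowest located minimum. Its counterpart at the other standard state is a barrier of 11.1 kcal/mol at ωB97M-V/def2-TZVP//B3LYP-D3(BJ)/def2-SVP in the gas phase, in free energy (harmonic, 1 M), above the reactant at its lowest located minimum. The treatment after Grimme gives a barrier of 10.7 kcal/mol at ωB97M-V/def2-TZVP//B3LYP-D3(BJ)/def2-SVP in the gas phase, in free energy (low modes after Grimme, 1 atm), above the reactant at its lowest located minimum. Its counterpart at the other standard state is a barrier of 10.7 kcal/mol at ωB97M-V/def2-TZVP//B3LYP-D3(BJ)/def2-SVP in the gas phase, in free energy (low modes after Grimme, 1 M), above the reactant at its lowest located minimum.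

All of these count from the reactant at its lowest located minimum. Where else can the count begin? The path of this step has a minimum at its reactant end, and from that point the calculation has a barrier of 7.9 kcal/mol at ωB97M-V/def2-TZVP//B3LYP-D3(BJ)/def2-SVP in the gas phase, in electronic energy, above the minimum at the reactant end of the path.

Where does the step lead? The step has a reaction energy of -24.6 kcal/mol at B3LYP-D3(BJ)/def2-SVP in the gas phase, in electronic energy, between the minima at the two ends of the path. The same step shows a reaction energy of -26.2 kcal/mol at ωB97M-V/def2-TZVP//B3LYP-D3(BJ)/def2-SVP in the gas phase, in electronic energy, between the minima at the two ends of the path.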